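Which bonds change in the reaction `N#C[C:2]#[N+:9][O-:8].CC[C:6](C(=O)OC)=[CH2:5]>>CC[C@:6]1(C(=O)OC)[C:2](C#N)=[N:9][O:8][CH2:5]1`, and how high is its barrier?

The ring of atoms in which the bonds change runs C2, C6, C5, O8, N9 and back to C2: at the transition state the reacting atoms form a ring of five atoms. Three of these atoms come from the reactant `N#C[C:2]#[N+:9][O-:8]`, a nitrile oxide. In it C2 carries a cyano group and is triply bonded to N9, N9 bears the formal positive charge, and O8, joined to N9, bears the formal negative charge. The open ends of this chain of three atoms are C2 and O8. The other two ring atoms come from the alkene `[CH2:5]=[C:6](CC)C(=O)OC`: C5 is its methylene end, and C6 is the substituted end, carrying an ethyl group and the methyl ester group.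

Reading across the arrow, C2-C6 forms and O8-C5 forms. In the same step C6-C5 drops to a single bond. C2-N9, a triple bond on the left, is a double bond on the right, and N9-O8 is drawn as a single bond on both sides. The formal charges on N9 and O8 are gone in the product `CC[C@@:6]1(C(=O)OC)[CH2:5][O:8][N:9]=[C:2]1C#N`, which as drawn contains a five-membered ring with oxygen and nitrogen as neighbours. The carbon C2 has bonded to the substituted end of the alkene, and O8 to the methylene end. The cyano group and the ester group therefore stand on neighbouring ring atoms, and C6 now has four different neighbours. The structures give the bonds; the height of the barrier comes from the calculation.

No structure was relaxed in a solvent: each number there rests on single points at the gas-phase geometries and is set against the gas phase; energies are electronic, at B3LYP-D3(BJ)/def2-SVP, the barrier counted from the complex of the two partners; 0.5 kcal/mol or less counts as about the same. The calculation gives this step a barrier of 15.8 kcal/mol in the gas phase. C2 keeps its cyano group on both sides of the arrow. In the conductor-like model acetonitrile lowers the barrier by 1.4 kcal/mol and toluene lowers it by 0.8 kcal/mol. The ethyl group and the ester group stay on C6 on both sides of the arrow. In SMD acetonitrile lowers the barrier by 1.5 kcal/mol and toluene lowers it by 0.3 kcal/mol: the second counts as about the same as in the gas phase. For each solvent the two continuum models, the conductor-like one and SMD, give barriers within 0.5 kcal/mol of each other. Charges are IAO charges. The labelled atoms are C2, N9 and O8 of the nitrile oxide and C5 and C6 of the alkene; at them C2-C6 forms, O8-C5 forms, C6-C5 drops to a single bond and C2-N9 goes from a triple to a double bond. Signs aside, the labelled atoms bear 0.19 e less charge at the transition state than at the reactant end of the path. Take 100 steps computed alike whose labelled atoms bear over 0.10 e less charge, signs aside, at the transition state: acetonitrile in the conductor-like model lowers the barrier in 31 of them, leaves it about the same in 37 and raises it in 32; this step is among the 31 with the lower barrier; in SMD acetonitrile lowers this step's barrier.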